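How close does a forecast made from the structures alone come to the calculation on this step?

Let us take it item by item. The forecaster could see the structures, the bonds that change, the level and the medium, and it could see no number of the calculation. The step as drawn is `C[C:2]1=[C:3](C(F)(F)F)[C@H:6]2[O:5][C:8](=O)[C@:10]1(F)[CH:4]=[CH:1]2>>O=[C:8]=[O:5].C[c:2]1[c:10](F)[cH:4][cH:1][cH:6][c:3]1C(F)(F)F`. The step drawn here, read from left to right, is a retro-Diels-Alder loss of carbon dioxide from the bicyclic adduct of a 2-pyrone and an alkyne.

Read the left side with care. C10 carries a fluorine and is bonded to C2, C4 and the carbonyl carbon C8. C6 carries a hydrogen and is bonded to C1, C3 and the ring oxygen O5. O5 is bonded to C8, so C8 and O5 form a bridge between C10 and C6. C2 carries a methyl group and C3 a trifluoromethyl group, and C2-C3 and C4-C1 are drawn double. On the right side, C10-C8 and C6-O5 are gone. Two bonds break, C8 and O5 leave as carbon dioxide, and an aromatic ring remains that still carries the fluorine, the methyl group and the trifluoromethyl group.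

The forecaster reasoned that the aromatic ring should pay for much of the extrusion. It expected a barrier below that of a retro-cycloaddition without such a payoff. The forecaster thought the fluorine and the two other groups would change the barrier only slightly. The forecaster reasoned that the carbon-oxygen bond of a lactone should be the weaker and more polar partner. It expected C6-O5 to be stretched more than C10-C8, since the departing oxygen would gain stabilization on its way into carbon dioxide. The forecaster argued that a strongly exergonic outcome should keep the transition state from being late. It guessed a central transition state.

Now to the calculation. Energies are given in free energy (low modes after Grimme, 1 M) at ωB97M-V/def2-TZVP//B3LYP-D3(BJ)/def2-SVP in the gas phase, unless something else is named, and a barrier is counted from the reactant at its lowest located minimum. For the climb, the calculation gives a 16.5 kcal/mol barrier in free energy (low modes after Grimme, 1 M) above the reactant at its lowest located minimum at ωB97M-V/def2-TZVP//B3LYP-D3(BJ)/def2-SVP in the gas phase. The blind forecast of 22.0 kcal/mol for the barrier in free energy (low modes after Grimme, 1 M) above the reactant at its lowest located minimum at ωB97M-V/def2-TZVP//B3LYP-D3(BJ)/def2-SVP in the gas phase lies 5.5 kcal/mol over the calculated value. The same step comes with a -57.5 kcal/mol reaction energy in free energy (low modes after Grimme, 1 M) between the separate, relaxed molecules of the two sides at ωB97M-V/def2-TZVP//B3LYP-D3(BJ)/def2-SVP in the gas phase. The path has a single stage.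

Next, the two bonds of the bridge. The optimised reactant has C10-C8 at 1.56 Å at the reactant end of the path and C6-O5 at 1.46 Å. The saddle point has C10-C8 at 1.78 Å at the transition state. The forecast of 2.05 Å for C10-C8 is 0.27 Å longer than the calculated value. On the oxygen side, the saddle point has C6-O5 at 1.89 Å. The forecast of 2.20 Å for C6-O5 is 0.31 Å longer than the calculated value.

What remains is the look of the transition state, and for that we turn from lengths to bonding. The bond orders are of Wiberg's kind, in the IAO basis and the charges are IAO charges, at B3LYP-D3(BJ)/def2-SVP. The bond order of C10-C8 at the transition state, 0.60, is larger than that of C6-O5, 0.47. In the ring, the saddle point has a bond order of 1.60 for C2-C3 at the transition state and a bond order of 1.73 for C4-C1. Measured against the whole path, C10-C8 has made 31% of its change in bond order, and C6-O5 has made 47% of its change in bond order. On average the two breaking bonds stand at 39% of their change in bond order. The blind forecast that the transition state would be central does not hold: the transition state is early.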